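Which bonds have to be made and broken in `C[C:1](C)=[S+:2][O-:6].c1ccc([C:9]#[CH:8])nc1>>C[C:1]1(C)[S:2][O:6][C:9](c2ccccn2)=[CH:8]1`, and what does each molecule become?

None is broken outright: two bonds have to be made, C1-C8 and O6-C9, while C1-S2 drops to a single bond and C8-C9 drops from a triple to a double bond. The step drawn here, read from left to right, is a 1,3-dipolar cycloaddition of a sulfine (a thiocarbonyl oxide) to an alkyne.

Start with the sulfine on the left, `C[C:1](C)=[S+:2][O-:6]`. Its carbon, C1, carries two methyl groups and is double-bonded to S2, and S2 carries O6; the drawing puts a formal plus charge on S2 and a formal minus charge on O6. The alkyne, `[CH:8]#[C:9]c1ccccn1`, is an ethynylpyridine: C8 is its terminal carbon and bears a hydrogen, and C9 bears a pyridine ring, attached through the ring carbon next to the ring nitrogen. On the right stands one neutral molecule, `C[C:1]1(C)[CH:8]=[C:9](c2ccccn2)[O:6][S:2]1`, with a five-membered ring made of C1, S2, O6, C9 and C8. The formal charges are gone from S2 and O6. S2 now has two single bonds, to C1 and O6. C1 has four single bonds, to its two methyl carbons, S2 and C8.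

Electronic energies in the gas phase are used throughout; reaction energies are differences between the separate, relaxed molecules of the two sides; both levels are run on one set of geometries, from B3LYP-D3(BJ)/def2-SVP. From B3LYP-D3(BJ)/def2-SVP to ωB97M-V/def2-TZVP this step's reaction energy goes from -63.7 kcal/mol to -51.9 kcal/mol, a shift of +11.8 kcal/mol. Over 679 counted steps of this class, the shift has its median at +11.6 kcal/mol; +9.0 kcal/mol to +13.7 kcal/mol holds eight of ten; this step is among those counted and lies inside that span. On a further step of the class, add 11.6 kcal/mol to its reaction energy at B3LYP-D3(BJ)/def2-SVP to estimate the one at ωB97M-V/def2-TZVP; 2.6 kcal/mol is the margin, that span's farthest reach from its median; the margin is on the shift between the two levels alone, not on how accurate either level is. Applied to this step, the rule turns -63.7 kcal/mol into -52.1 kcal/mol (plus 11.6 kcal/mol); at ωB97M-V/def2-TZVP the calculation gives -51.9 kcal/mol, 0.2 kcal/mol away, inside the margin.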